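What can be read off the drawing before any number is asked for? In `N[C:2](O)([C:9](=O)O)[CH2:6][OH:3]` the carbon C2 carries four different things: an amino group, a hydroxyl group, the carboxyl carbon C9 and the methylene carbon C6. C6 in turn bears the hydroxyl oxygen O3. C9 is part of a carboxylic acid group, with one doubly bonded oxygen and one hydroxyl group of its own. The products are `N[C:2](O)=[CH2:6]` and `O=[C:9](O)[OH:3]`. To get there, C9-O3 forms, C2-C9 breaks, C6-O3 breaks, and C2-C6 rises to a double bond. The four atoms C2, C6, O3 and C9 close a ring of four atoms at the transition state.

What would one make of this from the structures alone? The forecaster reasoned that C9 is a good electrophile and that O3 is a reasonable nucleophile toward it. It therefore expected O3 to build up bonding to C9 at the start, and it expected C6-O3 to lengthen only once that contact was established. The forecaster pictured an addition-like stage and then a stage of double cleavage, so the path would run in two stages across one transition state. The forecaster thought that the transition state should sit in the middle of the path, since bond making would be advanced while the fragmentation would still be incomplete. On the cost, the forecaster argued that poor orbital overlap at the corners of a small ring should keep the barrier high, and it thought that donation from the substituents on C2 would help without removing that cost.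

Each of these claims needs a number, and each number needs its conventions. For the energies, barriers are counted from the minimum at the reactant end of the path; unless something else is named they are given in electronic energy, in the gas phase, at B3LYP-D3(BJ)/def2-SVP. For the bonds, bond orders are Wiberg bond orders in the IAO basis.

Where do the three bonds stand on the reactant side of the summit? Looking at the O3 corner of the ring: 25% into the stretch of the path in which the bonds change, the electronic energy at B3LYP-D3(BJ)/def2-SVP in the gas phase stands at 38.9 kcal/mol above the minimum at the reactant end of the path; C9-O3 is 1.82 Å long (bond order 0.29), C2-C9 is 1.62 Å long (0.82), C6-O3 is 1.61 Å long (0.87).

The next thing to know is the position of the summit itself. The transition state comes at 59% of the stretch of the path in which the bonds change. On that location, the blind forecast that the transition state would be central holds: judged by how far the bond changes have come, the transition state is central.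

How high is it? The top of the path corresponds to a 69.3 kcal/mol barrier in electronic energy above the minimum at the reactant end of the path at B3LYP-D3(BJ)/def2-SVP in the gas phase. A second level on the same geometry yields a 72.2 kcal/mol barrier in electronic energy above the minimum at the reactant end of the path at ωB97M-V/def2-TZVP//B3LYP-D3(BJ)/def2-SVP in the gas phase. As to the height, the blind forecast of 55.0 kcal/mol for the barrier in electronic energy above the minimum at the reactant end of the path at B3LYP-D3(BJ)/def2-SVP in the gas phase came out 14.3 kcal/mol too low.

What do the same three bonds look like beyond the summit? On the product side, with attention now on the two bonds that are given up: 76% into the stretch of the path in which the bonds change, the electronic energy at B3LYP-D3(BJ)/def2-SVP in the gas phase stands at 60.1 kcal/mol above the minimum at the reactant end of the path; C9-O3 is 1.47 Å long (bond order 0.83), C2-C9 is 2.06 Å long (0.22), C6-O3 is 2.09 Å long (0.11).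

Which of the two bonds to O3 moves ahead of the other? The midpoints are the thing to consult: C9-O3 reaches half of its change at 48% of the stretch of the path in which the bonds change, and C6-O3 reaches half of its change at 53% of that stretch. The blind forecast that C9-O3 would change before C6-O3 along the path stays open: the calculation does not settle it.

One question is left, the number of stages. The forecast that the path would run in two stages does not hold: the path has a single stage.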